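I start with the drawing: `[Pd+:1]<-1<-2(<-[P:4](C(C)C)(C(C)C)CC[P:3]1(C(C)C)C(C)C)([c:2]1cccc([C@@](c3ccc(cn3)C)(O)CCCCCCC)c1)<-[CH2:5]=[CH:6]2C(OC)=O>>[Pd+:1]<-1<-23(<-[c:2]4([cH]2ccc([C@](O)(c2ncc(cc2)C)CCCCCCC)c4)[CH2:5][C@@H:6]3C(=O)OC)<-[P:4](C(C)C)(CC[P:3]1(C(C)C)C(C)C)C(C)C`

I begin at the far end of the heptyl chain. It ends on a carbon that also holds a hydroxyl group and a methylpyridyl ring. That carbon sits on a benzene ring, meta to C2. C2 is bonded to Pd1, and my walk stops there. In the starting complex Pd1 bears bis(diisopropylphosphino)ethane. The last ligand is the alkene C5-C6, with a methyl ester on C6. As drawn, the step is an insertion of an alkene into a bond between cationic palladium and an aryl carbon. In the drawing C2-C5 forms while Pd1-C5 breaks and Pd1-C2 loosens. Geometries and energies stem from a neural network potential named OrbMol v2. The whole is a singly charged cation, treated without a counterion. At the start the alkene already lies near the plane of the other ligands, and the cost of turning it from an upright form is not counted. On Pd1, C2 lies opposite P4 at the start and C6 opposite P3 at the end, and no rearranged form was computed.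

The forecaster had the structures, the type of step, the method and a remark on the start, and no number. The forecaster took the chelate for a rigid, strongly donating one, whose isopropyl groups crowded the metal without blocking it. It judged that the alkene needed little rotation. It reasoned that the ester polarised the alkene, that the aryl group migrated to the unsubstituted terminus C5, and that palladium ended on C6, the carbon that best stabilised negative charge. The positive metal and the electron-poor alkene seemed to make the shift fairly easy, while the tight hold on an acceptor alkene added a little to the barrier, and it settled on a moderate climb. It judged that the remote alcohol, pyridyl and heptyl groups had little effect, as they sat meta and were unbound to the metal. It took the step as a pi bond traded for a sigma bond, with the ring filling the vacant site, and called the result clearly exothermic. At the transition state it pictured the new bond well advanced and the old one only a little stretched.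

Now I open the calculation. I go to the forming bond first. At the top C2-C5 measures 2.06 Å; it is 2.64 Å at the outset and 1.52 Å at the finish. The forecast of 2.03 Å for C2-C5 in the transition structure ended up 0.03 Å too short. Next I look at the metal. Pd1-C2 moves from 2.07 Å at the outset to 2.14 Å at the top. On Pd1-C2 at the transition state the forecaster gave 2.13 Å, which is 0.01 Å too short. At the top Pd1-C5 reads 2.30 Å; it is 2.33 Å at the outset and 2.74 Å at the finish. Pd1-C6 goes from 2.15 Å at the top to 2.10 Å at the finish. The angle C2-Pd1-C6 passes from 104° at the outset to 91° at the top. I check the old alkene. C6-C5 is 1.36 Å at the outset, 1.42 Å at the top and 1.53 Å at the finish. Then I read the phosphorus atoms. Pd1-P4 is 2.38 Å at the outset, 2.32 Å at the top and 2.25 Å at the finish. At the outset Pd1-P3 is 2.29 Å, at the top 2.32 Å, at the finish 2.38 Å. The ring that moved stays on Pd1 at the end, side-on through C2 and its neighbour.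

I turn to the energies. OrbMol v2 imitates ωB97M-V/def2-TZVPD; a small network trained at that level on like steps corrected its electronic energies. The electronic energies hold no zero-point energy. Barriers are counted from the starting minimum, in gas-phase electronic energy. I find a climb of 5.3 kcal/mol to the saddle point. The barrier belongs to a single initial conformer. For the barrier the forecast came to 15.0 kcal/mol, 9.7 kcal/mol too high. The profile also holds an activation barrier of 26.2 kcal/mol for the way back. Counted from the start, the final form is 20.9 kcal/mol lower. For end minus start the forecast stood at -14.0 kcal/mol, 6.9 kcal/mol too high.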